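`O=[S@:5]1[O:2][CH2:8][CH:7]=[CH:6][C@@H:4]1c1ccccn1>>O=[S:5]=[O:2].c1ccc(/[CH:4]=[CH:6]/[CH:7]=[CH2:8])nc1`

`COC[C@@H:4]1[CH:6]=[CH:7][CH2:8][O:2][S@:5]1=O>>COC/[CH:4]=[CH:6]/[CH:7]=[CH2:8].O=[S:5]=[O:2]`

As drawn, from left to right, either reaction is a retro-hetero-Diels-Alder loss of sulfur dioxide from a sultine to a diene.

The single change between the two structures: the group on C4 is a pyridine ring in the 2-pyridyl member and an ether chain in the methoxymethyl member. Each molecule is a six-membered ring running C4, S5, O2, C8, C7, C6 and back to C4. S5 carries another oxygen, doubly bonded and outside the ring. C6 and C7 share the ring's one carbon-carbon double bond, C8 is a methylene, and C4 holds one hydrogen beside the group. The 2-pyridyl group is joined to C4 through the ring carbon next to its nitrogen; the methoxymethyl group is joined through its methylene, whose oxygen carries a methyl. The group therefore sits directly on a reacting atom: C4 is one end of a bond that breaks. In both reactions C4-S5 and C8-O2 break. C4-C6 rises to a double bond, C7-C8 rises to a double bond, C6-C7 drops to a single bond, and O2-S5 rises to a double bond. The products are sulfur dioxide, made of S5, O2 and the other oxygen, and an open-chain diene running C8, C7, C6, C4, with the group on C4 and the C4-C6 double bond drawn trans.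

For either member a barrier is the height above the reactant at its lowest located minimum; the geometries come from B3LYP-D3(BJ)/def2-SVP for both kinds of energy, the harmonic frequencies from the same level; a gap is called only where it is larger than 1.0 kcal/mol; the barriers are given at B3LYP-D3(BJ)/def2-SVP, in the gas phase, all of them; 298.15 K and 1 atm, ideal gas, are the conditions of the free energies.

The barriers in electronic energy are 16.0 kcal/mol for the 2-pyridyl member and 20.7 kcal/mol for the methoxymethyl member; the gap is 4.7 kcal/mol, and the lower barrier is the 2-pyridyl member's.

In free energy one finds a barrier of 14.3 kcal/mol for the 2-pyridyl member and of 18.4 kcal/mol for the methoxymethyl member; the 2-pyridyl member's is the lower by 4.1 kcal/mol.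

The barriers move by -1.7 kcal/mol for the 2-pyridyl member and by -2.3 kcal/mol for the methoxymethyl member between electronic energy and free energy; with its sign, as the methoxymethyl member's barrier less the 2-pyridyl member's, the gap reads +4.7 kcal/mol and then +4.1 kcal/mol: a move of 0.6 kcal/mol.

With 289 pairs of 249 reactions of this class counted, the sizes of the moves have these medians: 1.9 kcal/mol for a barrier, 0.3 kcal/mol for a gap; for eight of ten gaps the move is 0.6 kcal/mol or less; where the gap is called in electronic energy, in 148 pairs, the order holds in free energy in 138, turns in none and is too close to call in 10; the count takes in this pair too.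

For a further pair of this class, the gap in electronic energy carries over to free energy as it is, within 0.6 kcal/mol in eight cases of ten; a single barrier is another matter: its median move, 1.9 kcal/mol, is at least twice the gap's, 0.3 kcal/mol; none of these numbers says how accurate the harmonic treatment is.

Here the gap moves by 0.6 kcal/mol, which is within the allowance of 0.6 kcal/mol; and the order stands: the lower barrier is the 2-pyridyl member's in electronic energy and in free energy.

How often such an estimate holds was counted on some computed cases of the class; for further cases it may hold less often.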